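Let us put the step on the board: `COc1cc[n:3]cc1.C[CH:6](C)[Cl:2]>>COc1cc[n+:3]([CH:6](C)C)cc1.[Cl-:2]`.

The forecaster thought first of a ring nitrogen attacking a carbon that carries chlorine, with chloride leaving as the new bond forms.

As drawn, from left to right, this step is a Menshutkin-type alkylation of an azine at nitrogen by an alkyl halide.

Partner A is `COc1cc[n:3]cc1`, which bears N3, and partner B is `C[CH:6](C)[Cl:2]`, which bears Cl2 and C6.

Let us stay with the drawing a moment longer. Partner A is a six-membered ring with one nitrogen, N3, and a methoxy group on the ring carbon across from it. Partner B has C6 joined to two methyl groups and to Cl2. On the product side N3 bears a formal positive charge and carries C6, and Cl2 stands alone as chloride. N3-C6 forms and C6-Cl2 breaks.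

We want three things from these structures: a barrier, two lengths at the saddle point and the look of the transition state. Let us take the forecast slowly before anything from the calculation goes up.

From these structures the forecaster reasoned that the methoxy group would feed electron density into the ring and make N3 a better nucleophile. The forecaster expected this to lower the barrier relative to the parent ring. The forecaster argued that the two methyl groups on C6 would slow attack from the back side. The forecaster judged that chloride would have to leave from a fairly strong bond. The forecaster concluded with a single figure for the barrier. At the saddle point the forecaster expected C6-Cl2 to be stretched beyond its normal length. N3-C6 should still be long at that point, since a neutral N3 would have to bond substantially to expel chloride. The forecaster reasoned that charge-separated products would pull the transition state past the midpoint. The transition state should therefore be late.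

Now we clear a corner of the board and go through the calculation, one bond at a time, beginning with the bond that breaks. The computed path opens with C6-Cl2 at 1.87 Å at the reactant end of the path. The optimised saddle point has C6-Cl2 at 2.46 Å at the transition state, and the forecast of 2.45 Å for C6-Cl2 is 0.01 Å shorter than the calculated value and counts as a hit.

Then we cross to the forming bond. The same structure has N3-C6 at 2.37 Å. The forecast of 2.15 Å for N3-C6 is 0.22 Å shorter than the calculated value. The path closes with N3-C6 at 1.50 Å at the product end of the path.

How far has each bond come? The charges are IAO charges and the bond orders are of Wiberg's kind, in the IAO basis, at B3LYP-D3(BJ)/ma-def2-SVP (with p functions on hydrogen). The saddle point has N3-C6 with a bond order of 0.21 at the transition state and C6-Cl2 with a bond order of 0.38. N3-C6 has made 22% of its change in bond order, and C6-Cl2 has made 58% of its change in bond order. The two forming and breaking bonds have made 40% of their change in bond order on average.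

Now the look of the transition state as a whole. The blind forecast that the transition state would be late does not hold: the transition state is central. Along the path the bonds change in one stage, and at the transition state, C6-Cl2 is further along than N3-C6.

What passes between the two partners on the way up? Partner A has given up 0.17 e of charge at the transition state, and partner B has taken up 0.17 e of charge at the transition state.

We look next at the orbitals of the separate partners. The calculation has the HOMO of partner A at -7.1 eV at B3LYP-D3(BJ)/ma-def2-SVP (with p functions on hydrogen) and the LUMO of partner A at -0.9 eV at B3LYP-D3(BJ)/ma-def2-SVP (with p functions on hydrogen). For the other partner we write down the HOMO of partner B at -8.3 eV at B3LYP-D3(BJ)/ma-def2-SVP (with p functions on hydrogen) and the LUMO of partner B at 0.1 eV at B3LYP-D3(BJ)/ma-def2-SVP (with p functions on hydrogen). The gap from the HOMO of partner B to the LUMO of partner A at B3LYP-D3(BJ)/ma-def2-SVP (with p functions on hydrogen), 7.4 eV, is larger than the gap from the HOMO of partner A to the LUMO of partner B at B3LYP-D3(BJ)/ma-def2-SVP (with p functions on hydrogen), 7.1 eV.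

Now we need energies. Unless something else is named, an energy here is an electronic energy at ωB97M-V/def2-TZVP on geometries from B3LYP-D3(BJ)/ma-def2-SVP (with p functions on hydrogen) in a conductor-like polarizable continuum model of acetonitrile, and a barrier is counted from the separated molecules; the geometries were optimised in that medium too. Across the drawn equation the calculation has a reaction energy in electronic energy between the separate, relaxed molecules of the two sides at ωB97M-V/def2-TZVP//B3LYP-D3(BJ)/ma-def2-SVP (with p functions on hydrogen) in a conductor-like polarizable continuum model of acetonitrile that comes to -13.9 kcal/mol.

What does it cost to bring the partners into their saddle-point shapes, and what comes back between them? The 0.2 kcal/mol of electronic energy to distort partner A, the 20.2 kcal/mol of electronic energy to distort partner B and the electronic interaction energy of -7.6 kcal/mol between them add up to the barrier of 12.8 kcal/mol in electronic energy above the separated molecules at B3LYP-D3(BJ)/ma-def2-SVP (with p functions on hydrogen) in a conductor-like polarizable continuum model of acetonitrile.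

The medium enters next. Going from the gas phase to a conductor-like polarizable continuum model of acetonitrile at B3LYP-D3(BJ)/ma-def2-SVP (with p functions on hydrogen), both on the geometries optimised in a conductor-like polarizable continuum model of acetonitrile, in electronic energy, lowers the barrier, counted from the separated molecules, by 8.4 kcal/mol. With a second continuum, going from the gas phase to a conductor-like polarizable continuum model of dichloromethane at B3LYP-D3(BJ)/ma-def2-SVP (with p functions on hydrogen), both on the geometries optimised in a conductor-like polarizable continuum model of acetonitrile, in electronic energy, lowers the barrier, counted from the separated molecules, by 7.5 kcal/mol. With a third, going from the gas phase to a conductor-like polarizable continuum model of water at B3LYP-D3(BJ)/ma-def2-SVP (with p functions on hydrogen), both on the geometries optimised in a conductor-like polarizable continuum model of acetonitrile, in electronic energy, lowers the barrier, counted from the separated molecules, by 8.6 kcal/mol.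

How high, then, is the barrier across the functionals on our board? On the geometries optimised at B3LYP-D3(BJ)/ma-def2-SVP (with p functions on hydrogen), the saddle point's and those of the minima on both sides, the barrier in electronic energy above the separated molecules in a conductor-like polarizable continuum model of acetonitrile comes to 12.8 kcal/mol at B3LYP-D3(BJ)/ma-def2-SVP (with p functions on hydrogen), 22.1 kcal/mol at M06-2X/def2-TZVP, 20.0 kcal/mol at PBE0-D3(BJ)/def2-TZVP, 20.8 kcal/mol at ωB97X-D/def2-TZVP and 20.8 kcal/mol at ωB97M-V/def2-TZVP. The blind forecast of 26.0 kcal/mol for the barrier in electronic energy above the separated molecules at ωB97M-V/def2-TZVP//B3LYP-D3(BJ)/ma-def2-SVP (with p functions on hydrogen) in a conductor-like polarizable continuum model of acetonitrile lies 5.2 kcal/mol over the calculated value.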